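I start from the drawing: `F/[CH:7]=[CH:8]/[CH:4]=[CH2:2].Fc1cccc(C[CH:5]=[O:3])c1>>Fc1cccc(C[C@H:5]2[C@H:7](F)[CH:8]=[CH:4][CH2:2][O:3]2)c1`. Fluorine sits on C7, at one end of the four-carbon chain. C2, at the other end, is a bare methylene end. C5 is the aldehyde carbon: it carries one hydrogen, the double bond to O3 and a methylene group leading to a fluorinated phenyl ring. C7 bonds to C5 and C2 bonds to O3. Those are the two bonds that form, so a six-membered ring closes with O3 in it. C7-C8 drops to a single bond. C4-C2 drops to a single bond, and so does C5-O3. C8-C4 rises to a double bond. The step drawn here, read from left to right, is a hetero-Diels-Alder reaction of a diene with a heterodienophile. The transition state is exo, with the reacting atoms in a ring of six atoms.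

Now my questions. How high is the saddle point of this step? Is that one number or several? Which way does each change of energy kind move it? And where does the step end?

I fix my convention now: the level is ωB97M-V/def2-TZVP//B3LYP-D3(BJ)/def2-SVP in the gas phase, the energies are given in electronic energy and a barrier is counted from the separated molecules, unless something else is named. The calculation has a barrier of 25.1 kcal/mol at ωB97M-V/def2-TZVP//B3LYP-D3(BJ)/def2-SVP in the gas phase, in electronic energy, above the separated molecules. That is my starting number.

Next comes zero-point energy. With it I write down a barrier of 27.3 kcal/mol at ωB97M-V/def2-TZVP//B3LYP-D3(BJ)/def2-SVP in the gas phase, in electronic energy with zero-point energy, above the separated molecules.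

Enthalpy is my next stop. The saddle point stands at a barrier of 26.1 kcal/mol at ωB97M-V/def2-TZVP//B3LYP-D3(BJ)/def2-SVP in the gas phase, in enthalpy, above the separated molecules. The barrier, counted from the separated molecules, moves by 1.0 kcal/mol when enthalpy takes the place of electronic energy at B3LYP-D3(BJ)/def2-SVP in the gas phase: the two values count as about the same.

Now free energy, with every vibration harmonic. The computed climb is a barrier of 41.5 kcal/mol at ωB97M-V/def2-TZVP//B3LYP-D3(BJ)/def2-SVP in the gas phase, in free energy (harmonic, 1 atm), above the separated molecules. The barrier, counted from the separated molecules, rises by 16.4 kcal/mol when free energy (harmonic, 1 atm) takes the place of electronic energy at B3LYP-D3(BJ)/def2-SVP in the gas phase.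

I still have the soft vibrations to deal with. The treatment of low modes after Grimme gives each vibration an entropy between that of a harmonic oscillator and that of a free rotor, closer to the rotor the softer the vibration, and it leaves zero-point energy and enthalpy harmonic. With that treatment I get a barrier of 41.9 kcal/mol at ωB97M-V/def2-TZVP//B3LYP-D3(BJ)/def2-SVP in the gas phase, in free energy (low modes after Grimme, 1 atm), above the separated molecules.

The standard state is the last switch. Back with harmonic vibrations, I have a barrier of 39.6 kcal/mol at ωB97M-V/def2-TZVP//B3LYP-D3(BJ)/def2-SVP in the gas phase, in free energy (harmonic, 1 M), above the separated molecules. With the low modes after Grimme, I arrive at a barrier of 40.0 kcal/mol at ωB97M-V/def2-TZVP//B3LYP-D3(BJ)/def2-SVP in the gas phase, in free energy (low modes after Grimme, 1 M), above the separated molecules.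

That finishes the climb. I turn to the ring at the end of the path, `Fc1cccc(C[C@@H]2OCC=C[C@H]2F)c1`. The step shows a -27.1 kcal/mol reaction energy at ωB97M-V/def2-TZVP//B3LYP-D3(BJ)/def2-SVP in the gas phase, in electronic energy, between the minima at the two ends of the path. I also find a -23.3 kcal/mol reaction energy at B3LYP-D3(BJ)/def2-SVP in the gas phase, in electronic energy, between the minima at the two ends of the path.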